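`CC(=O)[N-:9]/[N+:8](C)=[N:2]/C.CO/[CH:5]=[CH:6]/C>>CO[C@@H:5]1[N:2](C)[N:8](C)[N:9](C(C)=O)[C@H:6]1C`

`CC(=O)[N-:9]/[N+:8](C)=[N:2]/C.C/[CH:6]=[CH:5]/OC(F)(F)F>>CC(=O)[N:9]1[N:8](C)[N:2](C)[C@@H:5](OC(F)(F)F)[C@@H:6]1C`

One class holds both reactions shown: taken from left to right as drawn, either one is a 1,3-dipolar cycloaddition of an azimine to an alkene.

The single change between the two structures lies on the alkene: the methoxy member carries a methoxy group on C5, and the trifluoromethoxy member carries a trifluoromethoxy group there, with three fluorine atoms on the outer carbon of the group in place of three hydrogen atoms. On the left-hand side of both reactions stands the same azimine, a chain of three nitrogen atoms, N2, N8 and N9, with a methyl group on N2, a methyl group on N8 and an acetyl group on N9. N2 and N8 are joined by a double bond, N8 carries a formal positive charge and N9 a formal negative charge. Beside the azimine stands the alkene, with a double bond between C5 and C6 and a methyl group on C6. The right-hand side of each reaction is one molecule, a saturated ring of five atoms: N2, N8, N9, C6 and C5. This ring has two bonds that the left-hand side lacks, N2-C5 and N9-C6. N2-N8 drops to a single bond, C5-C6 drops to a single bond, and the formal charges on N8 and N9 are gone. On both sides the changed group is bonded through its oxygen atom to C5, directly on an atom whose bonds change.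

The structures of reactants and products were optimised once, in the gas phase, and both media use them; lower means further towards the negative; at 1.0 kcal/mol or less apart, two reaction energies are too close to call; neither the kind of energy nor the level changes: each number is an electronic reaction energy at B3LYP-D3(BJ)/def2-SVP; right-hand side less left-hand side, taken between the separate, relaxed molecules of the two sides: that is either member's reaction energy.

The methoxy member's reaction energy in the gas phase amounts to -44.8 kcal/mol, the trifluoromethoxy member's to -46.3 kcal/mol: the trifluoromethoxy member is lower in reaction energy by 1.5 kcal/mol.

The reaction energies in a conductor-like polarizable continuum model of acetonitrile are -41.2 kcal/mol (the methoxy member) and -43.2 kcal/mol (the trifluoromethoxy member), so that the trifluoromethoxy member lies 2.0 kcal/mol lower.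

The trifluoromethoxy member's reaction energy less the methoxy member's equals the energy of an exchange on paper, in which the trifluoromethoxy member's reaction runs forwards and the methoxy member's backwards.

Between the gas phase and the conductor-like model of acetonitrile the shifts in reaction energy are +3.6 kcal/mol for the methoxy member, +3.1 kcal/mol for the trifluoromethoxy member; the difference reads -1.5 kcal/mol in the gas phase and -2.0 kcal/mol in the conductor-like model of acetonitrile and so changes by 0.5 kcal/mol.

From 222 reactions of this class 300 pairs were formed and counted: a reaction energy shifts by 6.1 kcal/mol in the median, a difference by 1.0 kcal/mol (sizes only); eight in ten differences change by 1.8 kcal/mol at most; 235 pairs can be ranked in the gas phase, and in the conductor-like model of acetonitrile the ranking is unchanged in 204, reversed in 1 and lost, as too close, in 30; this pair was itself counted for the class.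

If a further pair from the class is to be judged, the difference in the gas phase is kept as the estimate in the conductor-like model of acetonitrile, with 1.8 kcal/mol either way covering eight cases out of ten; the lower member stays the lower in 204 of 235 pairs that can be ranked; for a single reaction energy the median shift is 6.1 kcal/mol: at least twice a difference's 1.0 kcal/mol; whether the continuum model is right in itself, these counts do not say.

Carried over unchanged, this pair's difference would be off by 0.5 kcal/mol, within the 1.8 kcal/mol allowed; and the trifluoromethoxy member keeps the lower reaction energy from the gas phase to the conductor-like model of acetonitrile.

How often such an estimate holds was counted on some computed cases of the class; for further cases it may hold less often.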